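Picture somebody who sees only the two drawn structures and has to say what happens. The forecaster thought at once of a ring closure in which both new bonds are made in the same step. You can follow the drawing yourself: `[CH2:8]=[N+:3]=[N-:7].CC(C)[C:6](C)=[CH2:4]>>CC(C)[C@:6]1(C)[CH2:8][N:3]=[N:7][CH2:4]1`. Two bonds form, C8-C6 and N7-C4, and the product `CC(C)[C:6]1(C)[CH2:8][N:3]=[N:7][CH2:4]1` is a five-membered ring that holds a nitrogen-nitrogen double bond. To fix the names, partner A is `[CH2:8]=[N+:3]=[N-:7]`, which bears N3, N7 and C8, and partner B is `[CH2:4]=[C:6](C)C(C)C`, which bears C4 and C6. Look at where the groups sit. C6 carries a methyl group and an isopropyl group, while C4 is a plain methylene end. C8 is the methylene end of partner A, and N7 is its terminal nitrogen.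

How did the reasoning go from there? The forecaster reasoned that the two alkyl groups on C6 should make the alkene a good electron donor, with its main donating weight expected at C4. It reasoned that partner A should accept best at its terminal nitrogen and should donate best from its carbon. The forecaster judged that joining C8 to C6 would use the weaker of the two pairings and would also build a quaternary carbon next to the branched isopropyl group. The forecaster expected the barrier to stand above that of the same addition to an alkene without such groups.

What about the two lengths? The forecaster thought that the two partial bonds would differ in kind, so the two lengths should be unequal. N7-C4 was expected to be the shorter contact, since the forecaster pictured it as fed by the alkene's donor orbital and open to approach. C8-C6 was expected to be the longer one, since the forecaster thought it would have to pass the methyl and isopropyl groups and would have the poorer orbital contact. And the place of the saddle point on the path? The forecaster reasoned that two sigma bonds would be bought at the price of pi bonds, that much energy would be released, and that the transition state should come early with both distances still long.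

Now to the calculation, beginning with geometry. At the saddle point the reacting atoms form a ring of five atoms. Take the carbon-carbon contact to start with: the optimised structure has C8-C6 measuring 2.24 Å at the transition state. The forecast of 2.40 Å for C8-C6 was 0.16 Å too long. For scale, the finished ring has C8-C6 measuring 1.55 Å at the product end of the path. Turn then to the nitrogen end, where you find N7-C4 measuring 2.28 Å at the transition state. On this second contact, the forecast of 2.25 Å for N7-C4 was 0.03 Å too short, which counts as a hit. In the ring as made, the calculation has N7-C4 measuring 1.48 Å at the product end of the path.

How far have the bonds come? You need a convention before the answer: charges are IAO charges and bond orders are Wiberg bond orders in the IAO basis, at B3LYP-D3(BJ)/def2-SVP. With that in hand, C8-C6 has made 36% of its change in bond order at the transition state, and N7-C4 has made 32% of its change in bond order. C8-C6 and N7-C4 are about equally far along at the transition state. The two forming bonds have made 34% of their change in bond order on average at the transition state. As to where the saddle point lies on the path, the blind forecast that the transition state would be early holds: this is an early transition state.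

What does each partner pay to get there? Energies need their convention as well: unless something else is named, an energy here is an electronic energy with zero-point energy at ωB97M-V/def2-TZVP on geometries from B3LYP-D3(BJ)/def2-SVP in the gas phase, and a barrier is counted from the complex of the two partners. Bending the fragments into shape has a price, and the electronic distortion energy of partner B at B3LYP-D3(BJ)/def2-SVP in the gas phase, 9.6 kcal/mol, is smaller than that of partner A, 20.3 kcal/mol. Against that cost stands an electronic interaction energy of -14.0 kcal/mol between the two distorted partners at the transition state at B3LYP-D3(BJ)/def2-SVP in the gas phase. The bookkeeping closes, for you can check that the 20.3 kcal/mol of electronic energy to distort partner A, the 9.6 kcal/mol of electronic energy to distort partner B and the electronic interaction energy of -14.0 kcal/mol between them add up to the barrier of 15.9 kcal/mol in electronic energy above the separated molecules at B3LYP-D3(BJ)/def2-SVP in the gas phase.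

Where does the path end? The ring lies at a reaction energy of -28.5 kcal/mol in electronic energy with zero-point energy between the minima at the two ends of the path at ωB97M-V/def2-TZVP//B3LYP-D3(BJ)/def2-SVP in the gas phase. And how high is the climb from the complex? The computed profile shows a barrier of 23.7 kcal/mol in electronic energy with zero-point energy above the complex of the two partners at ωB97M-V/def2-TZVP//B3LYP-D3(BJ)/def2-SVP in the gas phase. For this height, the blind forecast of 17.0 kcal/mol for the barrier in electronic energy with zero-point energy above the complex of the two partners at ωB97M-V/def2-TZVP//B3LYP-D3(BJ)/def2-SVP in the gas phase was 6.7 kcal/mol too low.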